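What happens to the atoms in this step, and which groups sit at them?

Read the groups straight off the drawing: `C/[N+:4]([CH2-:2])=[CH:3]/C#N.O=[N+]([O-])[CH:6]=[CH2:5]>>C[N:4]1[CH2:2][C@@H:6]([N+](=O)[O-])[CH2:5][C@@H:3]1C#N`.

As drawn, from left to right, this step is a 1,3-dipolar cycloaddition of an azomethine ylide to an alkene.

The ylide, `[CH2-:2]/[N+:4](C)=[CH:3]\C#N`, has a reacting chain of three atoms: the methylene carbon C2, the nitrogen N4 and the carbon C3. N4 carries a methyl group and the formal positive charge, and it has a double bond to C3. C2 carries the formal negative charge, and C3 carries a cyano group and one hydrogen. The alkene, `[CH2:5]=[CH:6][N+](=O)[O-]`, is nitroethene: C6 carries the nitro group, and C5 is the bare methylene end of the double bond.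

On the other side stands `C[N:4]1[CH2:2][C@@H:6]([N+](=O)[O-])[CH2:5][C@@H:3]1C#N`, a pyrrolidine, which is a saturated five-membered ring with one nitrogen. Two bonds form. C3-C5 joins the cyano-bearing carbon to the methylene end of the alkene, and C2-C6 joins the methylene carbon of the ylide to the nitro-bearing carbon. No bond breaks outright. C5-C6 drops to a single bond, the double bond at N4 becomes a single bond, and N4 and C2 carry no formal charge in the product. C3 and C6 are drawn there as stereocentres.

The energies are electronic, in the gas phase; by reaction energy is meant the difference between the separate, relaxed molecules of the two sides; the geometries come from B3LYP-D3(BJ)/def2-SVP and stay the same at both levels.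

The reaction energy of this step is -59.9 kcal/mol at B3LYP-D3(BJ)/def2-SVP, -52.7 kcal/mol at B3LYP-D3(BJ)/def2-TZVP; that is a shift of +7.2 kcal/mol.

Within the class, over 449 counted steps, the shift has its median at +6.7 kcal/mol; +5.9 kcal/mol to +8.0 kcal/mol holds eight of ten; this step, one of those counted, lies inside that span.

Given a further step of the class, the class's rule gives its reaction energy at B3LYP-D3(BJ)/def2-TZVP as the one at B3LYP-D3(BJ)/def2-SVP plus 6.7 kcal/mol, with a margin of 1.3 kcal/mol, as far as that span reaches from the median; the margin tells how well the one level can stand in for the other in this class, not how accurate either is.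

Applied to this step, the rule turns -59.9 kcal/mol into -53.2 kcal/mol (plus 6.7 kcal/mol); the calculation at B3LYP-D3(BJ)/def2-TZVP has -52.7 kcal/mol, a gap of 0.5 kcal/mol, inside the margin. With the geometries unchanged, a better level, ωB97M-V/def2-TZVP, gives this step a reaction energy of -66.2 kcal/mol.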